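Let me see what is drawn. The substrate `C=C/C=C/c1ccco1` is a furan ring with a four-carbon chain on it, and the chain holds two double bonds. The partner is ethylene, `[CH2:1]=[CH2:2]`, with its two carbons C1 and C2. I see two places where ethylene can add. Each is a stretch of four carbons with a double bond at either end.

Path 1 uses the chain: `c1coc(/[CH:11]=[CH:3]/[CH:10]=[CH2:8])c1.[CH2:1]=[CH2:2]>>c1coc([C@@H:11]2[CH:3]=[CH:10][CH2:8][CH2:1][CH2:2]2)c1`. Here C11 carries the furan ring, and C8 is a bare methylene end. C8-C1 and C11-C2 form. C10-C3 rises to a double bond. C8-C10, C3-C11 and C1-C2 drop to single bonds. That closes a carbon ring with the furan ring hanging on C11.

Path 2 uses the furan ring itself: `C=C/C=C/[c:6]1o[cH:7][cH:12][cH:9]1.[CH2:1]=[CH2:2]>>C=C/C=C/[C@@:6]12O[C@@H:7]([CH:12]=[CH:9]1)[CH2:2][CH2:1]2`. Here C6 carries the chain, C7 carries a hydrogen, and the ring oxygen sits between them. C6-C1 and C7-C2 form. C9-C12 rises to a double bond. C6-C9, C12-C7 and C1-C2 drop to single bonds. The oxygen ends up as a bridge, and the chain stays on C6. On both paths the reacting atoms form a ring of six atoms at the transition state.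

The forecaster reasoned that the furyl group on C11 would extend the conjugated system and help path 1. It reasoned that the chain would give up no ring delocalization on the way to the transition state. The forecaster thought that path 2 would sacrifice part of the delocalization of the furan ring. It argued that bonding at C6 would make that carbon a bridgehead and would end the conjugation of the chain with the ring. The forecaster expected that path 1 would have the clearly lower barrier. The forecaster guessed a size for the gap as well.

What follows is electronic energy at ωB97M-V/def2-TZVP on geometries from B3LYP-D3(BJ)/def2-SVP in the gas phase wherever nothing else is named, with each barrier counted from the separated molecules. On the two barriers, the blind forecast that path 1 would have the lower barrier holds: the barrier in electronic energy above the separated molecules at ωB97M-V/def2-TZVP//B3LYP-D3(BJ)/def2-SVP in the gas phase on path 2, 24.1 kcal/mol, is higher than that on path 1, 22.6 kcal/mol. The blind forecast of 6.0 kcal/mol for the gap by which path 1 would lie below the other, both barriers taken in electronic energy above the separated molecules at ωB97M-V/def2-TZVP//B3LYP-D3(BJ)/def2-SVP in the gas phase, came out 4.5 kcal/mol too large.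

I take the gap straight from the calculation: the barrier in electronic energy above the separated molecules at ωB97M-V/def2-TZVP//B3LYP-D3(BJ)/def2-SVP in the gas phase of path 1 lies 1.5 kcal/mol below that of path 2. My answer on the fork: path 1 is favoured over path 2, of the paths computed.

Now I go to the transition states. By bond order is meant the Wiberg bond order in the IAO basis, at B3LYP-D3(BJ)/def2-SVP. How far has each new bond come on path 1? C8-C1 stands at 40% of its change in bond order at the transition state of path 1, and C11-C2 stands at 31% of its change in bond order. And on path 2? C6-C1 stands at 40% of its change in bond order at the transition state of path 2, and C7-C2 stands at 54% of its change in bond order.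

Where does each saddle point stand along its own path? The transition state of path 1 is early, and the transition state of path 2 is central. I check the balance between the two new bonds on each path. The synchronicity at the transition state of path 2, 0.85, and that at the transition state of path 1, 0.87, are about the same.

Next I turn to the two products. The reaction energy in electronic energy between the separate, relaxed molecules of the two sides at ωB97M-V/def2-TZVP//B3LYP-D3(BJ)/def2-SVP in the gas phase on path 2, -11.3 kcal/mol, is higher than that on path 1, -43.8 kcal/mol.

One more check on the barriers. The barrier in electronic energy above the separated molecules at B3LYP-D3(BJ)/def2-SVP in the gas phase on path 2, 22.0 kcal/mol, is higher than that on path 1, 17.0 kcal/mol.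

I take the two forming bonds as a pair now. The mean share of their change in bond order that the two forming bonds have made at the transition state of path 2, 47%, is larger than that at the transition state of path 1, 36%. Does the mean share of bond change go with the barrier in this pair?

In this pair the lower barrier in electronic energy above the separated molecules at ωB97M-V/def2-TZVP//B3LYP-D3(BJ)/def2-SVP in the gas phase goes with the smaller mean share of their change in bond order that the two forming bonds have made at the transition state.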